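Look at the reaction as drawn, and ask which groups sit on the reacting atoms: `CC[C@]1(C)C[C@@H:2]2[CH:1]=[CH:5][C@H:9]1[C:7](=O)[O:4]2>>O=[C:7]=[O:4].CC[C@]1(C)C[CH:2]=[CH:1][CH:5]=[CH:9]1`.

As drawn, from left to right, this step is a retro-Diels-Alder loss of carbon dioxide from the bicyclic adduct of a 2-pyrone and an alkene.

What do you find at C9? It carries one hydrogen and is bonded to C7, to C5 and to a ring carbon that bears a methyl and an ethyl group. And at C2? It also carries one hydrogen, and its neighbours are O4, C1 and a ring methylene. C7 is the carbonyl carbon of a cyclic ester, with O4 as the ring oxygen of that ester, and C1 and C5 share the one carbon-carbon double bond of the reactant. Which bonds break? Two of them: C9-C7 and C2-O4. C7 and O4 leave as carbon dioxide, and O4-C7 rises to a double bond. The other product, `CC[C@@]1(C)[CH:9]=[CH:5][CH:1]=[CH:2]C1`, is a six-membered ring with two double bonds. C1-C2 rises to a double bond, C9-C5 rises to a double bond, and C5-C1 drops to a single bond.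

Every structure stays as optimised in the gas phase; a solvent model changes the energy alone; all barriers rest on electronic energies from B3LYP-D3(BJ)/def2-SVP; the zero of every barrier is the reactant at its lowest located minimum. This step has a barrier of 31.7 kcal/mol in the gas phase and one of 29.0 kcal/mol in a conductor-like polarizable continuum model of acetonitrile: a change of -2.7 kcal/mol. In the class as counted, 400 steps, eight of ten shifts lie from -2.4 kcal/mol to -0.8 kcal/mol, around a median of -1.8 kcal/mol; this step, itself counted, lies below that span. Where a further step of this class comes in, take 1.8 kcal/mol off the value in the gas phase, and the result estimates that step's barrier in the conductor-like model of acetonitrile; the margin that goes with the estimate is 1.0 kcal/mol, the span's greatest distance from the median; the margin is as wide as the shift scatters in the class and says nothing of a model's accuracy; with 1.0 kcal/mol of margin on 1.8 kcal/mol, eight cases of ten share the sign of the shift, while its size runs from -2.4 kcal/mol to -0.8 kcal/mol. With this step's own numbers the rule reads 31.7 kcal/mol less 1.8 kcal/mol, or 29.9 kcal/mol, beside 29.0 kcal/mol computed in the conductor-like model of acetonitrile, and that leaves 0.9 kcal/mol, inside the margin; the barrier in the gas phase, left as it is, lies 2.7 kcal/mol from the value computed in the conductor-like model of acetonitrile; the margin goes by the span's longer side, so a step past the end that lies nearer the median may still be inside it.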